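Notes to self on one ketene, one alkyne and a fork between two ring closures. Start with what the two paths share. The partners are the same: the ketene `O=[C:4]=[C:8](F)F`, with C4 as its carbonyl carbon and C8 as the carbon carrying two fluorines, and the alkyne `FC(F)[C:5]#[CH:3]`, with C5 carrying the difluoromethyl group and C3 carrying the terminal hydrogen. In each path two new carbon-carbon bonds form, one to C4 and one to C8. Either way the product is a four-membered ring with a ketone and one ring double bond. On both sides of the fork C8-C4 drops to a single bond, and C5-C3, drawn triple in the alkyne, ends up drawn double. C4 keeps its oxygen, C8 keeps its two fluorines, and the difluoromethyl group stays on C5.

The fork is about which alkyne carbon goes to which ketene carbon. The substituted carbon to carbonyl carbon path is drawn as `O=[C:4]=[C:8](F)F.FC(F)[C:5]#[CH:3]>>O=[C:4]1[C:8](F)(F)[CH:3]=[C:5]1C(F)F`: C4-C5 forms and C8-C3 forms. The unsubstituted carbon to carbonyl carbon path is drawn as `O=[C:4]=[C:8](F)F.FC(F)[C:5]#[CH:3]>>O=[C:4]1[C:8](F)(F)[C:5](C(F)F)=[CH:3]1`: C4-C3 forms and C8-C5 forms. The two products are isomers. In one, the ring carbon with the difluoromethyl group is bonded to C4; in the other, to C8.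

Open questions. At each transition state, which of the two new bonds has come further? How high is each barrier? Which path has the lower barrier, and by how much? Where do the two transition states differ?

Take the bonds now. For how far a bond has come, by bond order is meant the Wiberg bond order in the IAO basis, by charge the IAO charge, at B3LYP-D3(BJ)/def2-SVP. Follow the one path to its saddle point and compare the two forming bonds there: at the transition state of the substituted carbon to carbonyl carbon path, C4-C5 is further along than C8-C3. Same comparison on the other path: at the transition state of the unsubstituted carbon to carbonyl carbon path, C4-C3 is further along than C8-C5. As for where the saddle points lie along the reaction, the transition state is early in both paths.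

Next, the heights of the two saddle points. Here the level is ωB97M-V/def2-TZVP//B3LYP-D3(BJ)/def2-SVP in the gas phase, energies are told in electronic energy and a barrier is measured from the separated molecules, save where something else is named. Setting the two paths side by side, going from the substituted carbon to carbonyl carbon path to the unsubstituted carbon to carbonyl carbon path raises the barrier in electronic energy above the separated molecules at ωB97M-V/def2-TZVP//B3LYP-D3(BJ)/def2-SVP in the gas phase by 1.3 kcal/mol, from 10.8 kcal/mol to 12.1 kcal/mol. As the verdict on the fork, the substituted carbon to carbonyl carbon path is favoured over the unsubstituted carbon to carbonyl carbon path, of the paths computed.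

Now the differences between the two transition states. Start with the ketene carbons and the forming bonds as a pair: the two paths are about the same in the mean share of their change in bond order that the two forming bonds have made, the charge on C8, the charge on C4 and the synchronicity, all at the transition state. That leaves the alkyne carbons, the atoms that swap partners at the fork. Keep the drawings in hand here: C5 bonds to C4 on the substituted carbon to carbonyl carbon path, and C3 bonds to C4 on the other. How much charge sits on each of them at the saddle point? The alkyne carbons carry -0.03 e on C5 at the transition state of the substituted carbon to carbonyl carbon path, next to -0.09 e on C3. The other path has -0.14 e on C3 at the transition state of the unsubstituted carbon to carbonyl carbon path, next to 0.02 e on C5.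

And the two isomeric products? Here the reaction energy in electronic energy between the separate, relaxed molecules of the two sides at ωB97M-V/def2-TZVP//B3LYP-D3(BJ)/def2-SVP in the gas phase on the substituted carbon to carbonyl carbon path, -73.1 kcal/mol, and that on the unsubstituted carbon to carbonyl carbon path, -73.0 kcal/mol, are about the same. One more look at the two heights, this time from the geometry optimisation: the barrier in electronic energy above the separated molecules at B3LYP-D3(BJ)/def2-SVP in the gas phase on the substituted carbon to carbonyl carbon path, 5.6 kcal/mol, and that on the unsubstituted carbon to carbonyl carbon path, 6.4 kcal/mol, are about the same.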